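What does the barrier of `C[C:7](C)=[C:9]=O.CC(C)OC[C:4]#[CH:2]>>CC(C)OC[C:4]1=[CH:2][C:9](=O)[C:7]1(C)C` come to in two kinds of calculation, and what do I allow for on a next step of this kind?

The step drawn here, read from left to right, is a [2+2] cycloaddition of a ketene with an alkyne to a cyclobutenone. Two bonds have to be made, C7-C4 and C9-C2. No bond breaks outright: C7-C9 drops to a single bond, and C2-C4, a triple bond in the alkyne, stands as a double bond in the product. Now take the two molecules in turn and see what sits at each of these four carbons.

The ketene is `C[C:7](C)=[C:9]=O`. Its C7 carries two methyl groups and a double bond to C9, and it bears no hydrogen. Its C9 has two neighbours, C7 and an oxygen, with a double bond to each. The alkyne is `[CH:2]#[C:4]COC(C)C`, and it is a terminal one. Its C2 carries one hydrogen. Its C4 carries a methylene group, and the oxygen on that methylene links it to an isopropyl group as an ether. The ether oxygen and the isopropyl group stand outside the list of bonds that change.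

The labels pair the atoms this way: the carbon with the two methyl groups joins the alkyne carbon with the side chain, and the carbon with the oxygen joins the alkyne carbon with the hydrogen. The product is `CC(C)OC[C:4]1=[CH:2][C:9](=O)[C:7]1(C)C`, and what is new in it is a four-membered ring of C7, C9, C2 and C4. In that ring C9 is a ketone carbon, C7 holds both methyl groups, C2 holds its hydrogen, and C4 holds the ether side chain.

Electronic energies in the gas phase, barriers from the separated molecules; both levels on geometries from B3LYP-D3(BJ)/def2-SVP. The barrier of this step: 18.1 kcal/mol at B3LYP-D3(BJ)/def2-SVP; 25.3 kcal/mol at ωB97M-V/def2-TZVP; the move, +7.2 kcal/mol. The class's own record, 51 steps computed alike: a median move of +6.7 kcal/mol, eight of ten from +5.7 kcal/mol to +7.8 kcal/mol: this step lies inside that span. In eight of ten or more of these steps the class's median, added to the barrier at B3LYP-D3(BJ)/def2-SVP, gave the barrier at ωB97M-V/def2-TZVP to within 1.1 kcal/mol: on a next step of the class computed alike allow for that much. For this step the sum is 24.8 kcal/mol and the barrier at ωB97M-V/def2-TZVP 25.3 kcal/mol: 0.5 kcal/mol apart, within the allowance; with nothing added the two barriers lie 7.2 kcal/mol apart; this step is itself among the 51 steps counted.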